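Student: How high is the barrier when `[CH2:6]=[CH:3][C@H:5]([O:8][C:4](=[CH2:2])OC)C(=O)NC` rearranges to `CNC(=O)/C=C\CCC(=O)OC` through a boat, and what does the transition state look like?

Let me start with what somebody would think who has only the two structures to look at. The forecaster thought at once of a shift around six atoms with no intermediate. The forecaster reasoned that the methoxy group on C4 should weaken the bond that breaks. It reasoned that the amide group on C5 would do the same from the other side. The barrier was therefore expected to sit below that of an unsubstituted parent. The forecaster argued that the boat would cost energy against a chair, so that the barrier should come back up again. Both reacting bonds were expected to be long at the saddle point, with the breaking running a little in front of the making. The forecaster concluded that a stretched breaking bond and a still distant forming bond would balance, and it judged that the transition state would be central.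

Now follow the atoms yourself in `CNC(=O)[C@H:5]([CH:3]=[CH2:6])[O:8][C:4](OC)=[CH2:2]>>CNC(=O)/[CH:5]=[CH:3]\[CH2:6][CH2:2][C:4](OC)=[O:8]`. O8 is bonded to C5 on one side and to C4 on the other. C4 carries the methoxy group and a terminal methylene, C2. C5 carries the amide group and the vinyl group made of C3 and C6. In the product C2-C6 is a new bond and O8-C5 is lost. C4-O8 rises to a double bond, and so does C5-C3. C2-C4 drops to a single bond, and C3-C6 does likewise. The reacting atoms C2, C4, O8, C5, C3 and C6 form a ring of six atoms at the transition state, and its shape is a boat.

The geometry comes next. For the bond that forms, the optimised saddle point has C2-C6 at 2.62 Å at the transition state. On this distance, the forecast of 2.35 Å for C2-C6 was 0.27 Å too short. The bond that breaks starts out as O8-C5 at 1.43 Å at the reactant end of the path, and the saddle point has O8-C5 at 1.92 Å at the transition state. The forecast of 2.05 Å for O8-C5 was 0.13 Å too long, which counts as a hit.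

How far have the two bonds come in terms of bonding? A word on definitions: charges are IAO charges and bond orders are Wiberg bond orders in the IAO basis, at B3LYP-D3(BJ)/def2-SVP. By that count, O8-C5 has made 53% of its change in bond order at the transition state, while C2-C6 has made 20% of its change in bond order. For the pair, the two forming and breaking bonds have made 36% of their change in bond order on average. As for where the saddle point lies between the two ends, the blind forecast that the transition state would be central does not hold: the transition state is early.

That leaves the height you asked about. The convention is this: barriers are counted from the reactant at its lowest located minimum; unless something else is named they are given in free energy (low modes after Grimme, 1 atm), in the gas phase, at ωB97M-V/def2-TZVP//B3LYP-D3(BJ)/def2-SVP. The calculation finds a barrier of 27.8 kcal/mol in free energy (low modes after Grimme, 1 atm) above the reactant at its lowest located minimum at ωB97M-V/def2-TZVP//B3LYP-D3(BJ)/def2-SVP in the gas phase. Set against that value, the blind forecast of 28.0 kcal/mol for the barrier in free energy (low modes after Grimme, 1 atm) above the reactant at its lowest located minimum at ωB97M-V/def2-TZVP//B3LYP-D3(BJ)/def2-SVP in the gas phase was 0.2 kcal/mol too high, which counts as a hit.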